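`COC(=O)[C:6]1=[C:10](OC(C)(C)C)[O:5][C:9](=[O:8])[C:1]1=[O:3]`

The bonds to account for are O5-C9, C9-C1, O5-C10, C9-O8, C1-C6 and C6-C10, all labelled in the reaction as drawn: `COC(=O)[C:6]1=[C:10](OC(C)(C)C)[O:5][C:9](=[O:8])[C:1]1=[O:3]>>COC(=O)[C:6]([C:10](OC(C)(C)C)=[O:5])=[C:1]=[O:3].[C-:9]#[O+:8]`. As drawn, from left to right, this step is a loss of carbon monoxide from a furan-2,3-dione to an alpha-oxoketene.

The reactant is a five-membered ring of four carbons and one oxygen, read round as C6, C10, O5, C9 and C1. C6 and C10 share the one carbon-carbon double bond of the ring. C6 carries a methyl ester group outside the ring, and C10 carries a tert-butoxy group beside the ring oxygen O5. C9 lies between O5 and C1 and bears the carbonyl oxygen O8. C1 lies between C9 and C6 and bears the ketone oxygen O3. The two carbonyl carbons are neighbours in the ring.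

O5-C9 and C9-C1 are the two ring bonds at C9, and both break. No pair of atoms that is apart in the reactant becomes bonded; each remaining change is one of bond order. C9 leaves with O8 alone, and C9-O8 rises to a triple bond in carbon monoxide. The ring is opened to a chain. O5-C10 rises to a double bond, C6-C10 drops to a single bond, and C1-C6 rises to a double bond. C1 then bears C6 and O3 and nothing else, and C1-O3 is drawn as a double bond on both sides. C6, C1 and O3 now make up a run of cumulated double bonds, and C6 holds the methyl ester group and a tert-butyl ester group whose carbonyl is C10 with O5.

Both barriers are electronic energies in the gas phase, counted from the reactant at its lowest located minimum, on geometries from B3LYP-D3(BJ)/def2-SVP. Between M06-2X/def2-TZVP and ωB97M-V/def2-TZVP this step's barrier moves by -0.5 kcal/mol: from 21.0 kcal/mol to 20.5 kcal/mol. Eight of ten of the 219 steps of its class computed alike show a move between -1.5 kcal/mol and -0.4 kcal/mol, with a median of -1.0 kcal/mol: this step lies inside that span. In eight of ten or more of these steps the class's median, added to the barrier at M06-2X/def2-TZVP, gave the barrier at ωB97M-V/def2-TZVP to within 0.6 kcal/mol: on a next step of the class computed alike allow for that much. For this step the sum is 20.0 kcal/mol and the barrier at ωB97M-V/def2-TZVP 20.5 kcal/mol: 0.5 kcal/mol apart, within the allowance.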